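In `CCO[C@H:4]([CH:8]=[CH2:6])[O:3][C:9](OC)=[CH2:1]` the carbon C4 carries three things besides its hydrogen: an ethoxy group, the vinyl group made of C8 and C6, and the oxygen O3. That oxygen leads on to C9, which bears a methoxy group and is doubly bonded to the methylene carbon C1. Two terminal methylene carbons, C1 and C6, therefore stand at the two ends of a chain of six atoms that runs through C9, O3, C4 and C8. In the product `CCO/[CH:4]=[CH:8]/[CH2:6][CH2:1][C:9](OC)=[O:3]` the C1-C6 bond forms and the O3-C4 bond breaks. C9-O3 rises to a double bond and becomes the carbonyl of a methyl ester, while C4-C8 rises to a double bond that still bears the ethoxy group. C1-C9 drops to a single bond, and C8-C6 drops to a single bond. At the saddle point the reacting atoms form a ring of six atoms, in a boat shape. The saddle point and the minima on both sides of it were optimised at B3LYP-D3(BJ)/def2-SVP in the gas phase; every other level enters as a single point on those structures.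

How high is the barrier at the level of the geometries, and what does each of the other levels give for it? As a convention, energies are given in electronic energy at B3LYP-D3(BJ)/def2-SVP in the gas phase, unless something else is named, and a barrier is counted from the reactant at its lowest located minimum. For the rearrangement the calculation finds a 14.8 kcal/mol barrier in electronic energy above the reactant at its lowest located minimum at B3LYP-D3(BJ)/def2-SVP in the gas phase. The single points begin with a 17.0 kcal/mol barrier in electronic energy above the reactant at its lowest located minimum at B3LYP/6-31G(d)//B3LYP-D3(BJ)/def2-SVP in the gas phase. Next comes a 13.9 kcal/mol barrier in electronic energy above the reactant at its lowest located minimum at B3LYP-D3(BJ)/6-31G(d)//B3LYP-D3(BJ)/def2-SVP in the gas phase. The third single point yields an 18.4 kcal/mol barrier in electronic energy above the reactant at its lowest located minimum at PBE0-D3(BJ)/def2-SVP//B3LYP-D3(BJ)/def2-SVP in the gas phase. The fourth stands at a 21.8 kcal/mol barrier in electronic energy above the reactant at its lowest located minimum at ωB97M-V/def2-TZVP//B3LYP-D3(BJ)/def2-SVP in the gas phase.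

What energy separates the two sides? The level of the geometries has a -36.5 kcal/mol reaction energy in electronic energy between the separate, relaxed molecules of the two sides at B3LYP-D3(BJ)/def2-SVP in the gas phase. The four single points, in the same sequence, start with a -38.4 kcal/mol reaction energy in electronic energy between the separate, relaxed molecules of the two sides at B3LYP/6-31G(d)//B3LYP-D3(BJ)/def2-SVP in the gas phase and a -37.6 kcal/mol reaction energy in electronic energy between the separate, relaxed molecules of the two sides at B3LYP-D3(BJ)/6-31G(d)//B3LYP-D3(BJ)/def2-SVP in the gas phase. They end with a -38.4 kcal/mol reaction energy in electronic energy between the separate, relaxed molecules of the two sides at PBE0-D3(BJ)/def2-SVP//B3LYP-D3(BJ)/def2-SVP in the gas phase and a -35.7 kcal/mol reaction energy in electronic energy between the separate, relaxed molecules of the two sides at ωB97M-V/def2-TZVP//B3LYP-D3(BJ)/def2-SVP in the gas phase.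

How far does each barrier stand from that of the geometries' own level? In electronic energy in the gas phase, the change from B3LYP-D3(BJ)/def2-SVP to B3LYP/6-31G(d)//B3LYP-D3(BJ)/def2-SVP raises the barrier, counted from the reactant at its lowest located minimum, by 2.2 kcal/mol. In electronic energy in the gas phase, the change from B3LYP-D3(BJ)/def2-SVP to B3LYP-D3(BJ)/6-31G(d)//B3LYP-D3(BJ)/def2-SVP moves the barrier, counted from the reactant at its lowest located minimum, by 0.9 kcal/mol, which counts as about the same. In electronic energy in the gas phase, the change from B3LYP-D3(BJ)/def2-SVP to PBE0-D3(BJ)/def2-SVP//B3LYP-D3(BJ)/def2-SVP raises the barrier, counted from the reactant at its lowest located minimum, by 3.6 kcal/mol. In electronic energy in the gas phase, the change from B3LYP-D3(BJ)/def2-SVP to ωB97M-V/def2-TZVP//B3LYP-D3(BJ)/def2-SVP raises the barrier, counted from the reactant at its lowest located minimum, by 7.0 kcal/mol.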